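`CC(C)C[C:10]1=[CH:3][CH2:6][S:4](=O)(=O)[CH2:1][CH:5]=[CH:2]1`

The sulfonyl sulfur S4 bears two oxygens and stands between two methylene carbons, C1 and C6, in the reaction `CC(C)C[C:10]1=[CH:3][CH2:6][S:4](=O)(=O)[CH2:1][CH:5]=[CH:2]1>>CC(C)C/[C:10]([CH:3]=[CH2:6])=[CH:2]/[CH:5]=[CH2:1].O=[S:4]=O`. As drawn, from left to right, this step is a cheletropic loss of sulfur dioxide from a 2,7-dihydrothiepine 1,1-dioxide to a hexa-1,3,5-triene whose middle double bond is cis along the chain. The reactant is a cyclic sulfone of seven ring atoms, one sulfur and six carbons, with two double bonds in the ring. Next to C6 stands C3, which has one hydrogen and a double bond to C10. Next to C1 stands C5, which has one hydrogen and a double bond to C2. C10 has no hydrogen and carries the isobutyl group, and C2 has one hydrogen and a single bond to C10. The product side holds two separate molecules. One is sulfur dioxide, in which S4 is bonded to its two oxygens alone. The other is an open chain of six carbons, in the order C6, C3, C10, C2, C5, C1, with the isobutyl group on C10 as its one branch. C1 and C6 are the ends of this chain, each a methylene group bonded to one carbon. Two bonds break, C6-S4 and C1-S4. C6-C3, C10-C2 and C5-C1 each rise to a double bond, while C3-C10 and C2-C5 each drop to a single bond. Electronic energies in the gas phase are used throughout; a reaction energy is the difference between the separate, relaxed molecules of the two sides; one set of geometries, optimised at B3LYP-D3(BJ)/def2-SVP, serves both levels. For this step the calculation gives a reaction energy of 12.9 kcal/mol at B3LYP-D3(BJ)/def2-SVP and of 20.7 kcal/mol at ωB97M-V/def2-TZVP, a shift of +7.8 kcal/mol. Among the 137 steps counted for this class, the median shift is +7.2 kcal/mol, with eight of ten between +5.3 kcal/mol and +8.6 kcal/mol; this step, one of those counted, lies inside that span. For a further step of this class, the reaction energy at ωB97M-V/def2-TZVP is estimated as the one at B3LYP-D3(BJ)/def2-SVP plus 7.2 kcal/mol, usually to within 1.9 kcal/mol, as far as that span reaches from the median; what the margin covers is the shift's spread among the counted steps, not the error of either level. Applied to this step, the rule turns 12.9 kcal/mol into 20.1 kcal/mol (plus 7.2 kcal/mol); the calculation at ωB97M-V/def2-TZVP has 20.7 kcal/mol; the two values lie 0.6 kcal/mol apart, inside the margin.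

How often such an estimate holds was counted on some computed cases of the class; for further cases it may hold less often.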